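Question: what happens along the path when the chlorinated ketone drawn here breaks apart, how high is its barrier, and where does its transition state lie?

The reaction as drawn is `FC(F)(F)c1ccc([C:7]2=[C:3](Cl)[CH2:5][C:4](=[O:9])[CH2:8]2)cc1>>[O+:9]#[C-:4].FC(F)(F)c1ccc([C:7]([C:3](Cl)=[CH2:5])=[CH2:8])cc1`. The reactant holds a five-membered ring with one double bond and one carbonyl group. The carbonyl carbon C4 bears O9 and stands between two methylene carbons, C5 and C8. C5 is bonded to C3, which carries the chlorine. C8 is bonded to C7, which carries a benzene ring with a trifluoromethyl group in the para position. C3 and C7 are joined by the ring's double bond, so the two sides of C4 differ: one methylene has the chlorine-bearing carbon as its neighbour, the other the carbon with the benzene ring.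

The step drawn here, read from left to right, is a cheletropic loss of carbon monoxide from a cyclic ketone to a diene.

On the right-hand side C4 and O9 stand alone as carbon monoxide, `[C-:4]#[O+:9]`, and the remaining four ring carbons form the diene `[CH2:5]=[C:3](Cl)[C:7](=[CH2:8])c1ccc(C(F)(F)F)cc1`, with C5 and C8 as its methylene ends. The chlorine stays on C3 and the benzene ring on C7. C5-C4 and C8-C4 are the two bonds that break. C5-C3 rises to a double bond, C7-C8 rises to a double bond, C4-O9 rises to a triple bond, and C3-C7 drops to a single bond.

Two conventions apply from here on. The bond orders are of Wiberg's kind, in the IAO basis. The level is B3LYP-D3(BJ)/def2-SVP in the gas phase and the energies are given in electronic energy, unless something else is named; a barrier is counted from the minimum at the reactant end of the path.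

The two bonds to C4 lie on different sides of the ring. Do they change together, or one after the other? Along the path C5-C4 and C8-C4 change together. Along the path the bonds change in one stage.

The atoms to watch are C4 and its two methylene neighbours, C5 and C8: at 49% of the stretch of the path in which the bonds change the electronic energy at B3LYP-D3(BJ)/def2-SVP in the gas phase is 56.6 kcal/mol above the minimum at the reactant end of the path, with C5-C4 at 2.11 Å (bond order 0.44), C8-C4 at 2.06 Å (0.47).

Where does the transition state lie? The transition state lies at 52% of the stretch of the path in which the bonds change, and judged by how far the bond changes have come, the transition state is central.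

How high does it stand? The climb comes out as a 56.9 kcal/mol barrier in electronic energy above the minimum at the reactant end of the path at B3LYP-D3(BJ)/def2-SVP in the gas phase. Beside that figure stands a 57.8 kcal/mol barrier in electronic energy above the minimum at the reactant end of the path at ωB97M-V/def2-TZVP//B3LYP-D3(BJ)/def2-SVP in the gas phase.

The same three atoms, C4, C5 and C8, are the ones to look at again: at 100% of the stretch of the path in which the bonds change the electronic energy at B3LYP-D3(BJ)/def2-SVP in the gas phase is 40.1 kcal/mol above the minimum at the reactant end of the path, with C5-C4 at 2.70 Å (bond order 0.05), C8-C4 at 2.66 Å (0.06).

The point at 100% of that stretch is not the path's end: its energy stands 10.1 kcal/mol above the minimum at the product end of the path. For the step as drawn, the calculation finds a reaction energy of 30.0 kcal/mol in electronic energy between the minima at the two ends of the path at B3LYP-D3(BJ)/def2-SVP in the gas phase. B3LYP-D3(BJ)/def2-SVP puts this step's reaction energy too high: on the same geometries ωB97M-V/def2-TZVP gives +24.2 kcal/mol.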